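I start with the bonds. Two new ones must form between `COC[N:8]=[N+:4]=[N-:9]` and `COC[C:7](C)=[CH2:1]`: one from N8 to a carbon, one from N9 to the other carbon. I see N8, N4 and N9 in a row, joined by two double bonds as drawn, with a methoxymethyl group on N8. C7 carries a methyl and a methoxymethyl group, and C1 is a methylene end. No bond breaks outright as drawn. C1-C7 drops to a single bond. N8-N4 drops to a single bond.

Now the fork. Each carbon can go to either end of the nitrogen row. I write out the first option: `COC[N:8]=[N+:4]=[N-:9].COC[C:7](C)=[CH2:1]>>COC[N:8]1[N:4]=[N:9][C@@:7](C)(COC)[CH2:1]1`. Here N8-C1 forms and N9-C7 forms. This is the substituted carbon at terminal nitrogen path, and its product is `COCN1C[C@](C)(COC)N=N1`. I write out the second option: `COC[N:8]=[N+:4]=[N-:9].COC[C:7](C)=[CH2:1]>>COC[N:8]1[N:4]=[N:9][CH2:1][C@@:7]1(C)COC`. Here N8-C7 forms and N9-C1 forms. This is the substituted carbon at substituted nitrogen path, and its product is `COCN1N=NC[C@@]1(C)COC`. Each product is a five-membered ring of three nitrogens and two carbons. The atoms are the same. The connection is what differs.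

I fix my measures now: the charges are IAO charges and the bond orders are of Wiberg's kind, in the IAO basis, at B3LYP-D3(BJ)/def2-SVP. Then I set my questions. How far have the new bonds come at each transition state? How high is each barrier above the shared start? Can the two paths be told apart in energy? Where does charge sit on the reacting atoms?

I take one path at a time. At each transition state the reacting atoms form a ring of five atoms. I begin with N8-C1 and N9-C7: N8-C1 has covered 34% of the way to its product bond order at the transition state of the substituted carbon at terminal nitrogen path, and N9-C7 has covered 35% of the way to its product bond order. Now the other path, with N8-C7 and N9-C1 as its new bonds. N8-C7 has covered 31% of the way to its product bond order at the transition state of the substituted carbon at substituted nitrogen path, and N9-C1 has covered 39% of the way to its product bond order. Where do these transition states stand on the way from start to product? The transition state is early in both paths.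

Now the energy. Energies are given in electronic energy at ωB97M-V/def2-TZVP//B3LYP-D3(BJ)/def2-SVP in the gas phase and a barrier is counted from the separated molecules, unless something else is named. I put the two barriers side by side: the barrier in electronic energy above the separated molecules at ωB97M-V/def2-TZVP//B3LYP-D3(BJ)/def2-SVP in the gas phase on the substituted carbon at substituted nitrogen path, 20.6 kcal/mol, and that on the substituted carbon at terminal nitrogen path, 20.9 kcal/mol, are about the same. What is the gap? The barrier in electronic energy above the separated molecules at ωB97M-V/def2-TZVP//B3LYP-D3(BJ)/def2-SVP in the gas phase of the substituted carbon at terminal nitrogen path and that of the substituted carbon at substituted nitrogen path lie 0.3 kcal/mol apart, which counts as about the same. Can I name one path? The substituted carbon at substituted nitrogen path and the substituted carbon at terminal nitrogen path lie too close to name a winner.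

Next, the products. In the calculation, the reaction energy in electronic energy between the separate, relaxed molecules of the two sides at ωB97M-V/def2-TZVP//B3LYP-D3(BJ)/def2-SVP in the gas phase on the substituted carbon at substituted nitrogen path, -33.9 kcal/mol, and that on the substituted carbon at terminal nitrogen path, -34.4 kcal/mol, are about the same.

Now the atoms at the transition states. N9 is the atom I set across the two paths directly. The charge on N9 at the transition state of the substituted carbon at substituted nitrogen path, -0.16 e, and that at the transition state of the substituted carbon at terminal nitrogen path, -0.18 e, are about the same. What of the others? One transition state shows N8 with a charge of -0.23 e at the transition state of the substituted carbon at terminal nitrogen path, beside C1 with a charge of -0.25 e and C7 with a charge of 0.00 e. The other pairs N8 with a charge of -0.25 e at the transition state of the substituted carbon at substituted nitrogen path with C7 with a charge of 0.06 e and C1 with a charge of -0.30 e.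

I end on a second pair of barriers: the barrier in electronic energy above the separated molecules at B3LYP-D3(BJ)/def2-SVP in the gas phase on the substituted carbon at substituted nitrogen path, 14.0 kcal/mol, and that on the substituted carbon at terminal nitrogen path, 14.4 kcal/mol, are about the same.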